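We begin with the first glance at the drawing, with colleagues around the board and nothing yet on it but the two structures: `C[S@@+:1]([CH2:7][CH:2]=[CH2:9])[CH-:6]C=O>>C[S:1][C@@H:6](C=O)[CH2:9][CH:2]=[CH2:7]`.

The step drawn here, read from left to right, is a [2,3]-sigmatropic rearrangement of an allylic sulfonium or ammonium ylide.

Let us read the left side slowly. S1 carries the formal positive charge, a methyl group and an allyl chain, and that chain runs from C7 through C2 to the terminal C9. Next to S1 sits C6, which carries the formal negative charge and a formyl group. On the right side S1 is a neutral sulfide sulfur, still joined to its methyl group and to C6. Reading across, C9-C6 forms and C7-S1 breaks. C2-C7 rises to a double bond, and C9-C2 drops to a single bond.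

Now we follow the forecaster, who had these structures and no number. The forecaster reasoned that a zwitterion turning into a neutral sulfide with a new carbon-carbon sigma bond should be strongly exothermic. The forecaster inferred that this should push the transition state toward the reactant side. Then came the formyl group. The forecaster argued that it would delocalise the carbanion on C6 and make the ylide less nucleophilic than a bare one. That should raise the barrier somewhat, and the cyclic, orbitally allowed path should keep it in check. From those two effects the forecaster inferred one figure for the barrier.

The geometry came next. The forecaster expected C7-S1 to be stretched moderately beyond a normal carbon-sulfur single bond. It reasoned that C9-C6 should still be long at the saddle point, and it wrote down one distance for each of these two bonds. The forecaster judged the transition state early because of the exothermicity and the partly formed ring, and it pictured a structure that would still look more like the ylide than the sulfide.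

That is the whole forecast, and we now turn to the calculation, one question at a time. The saddle point comes with a single imaginary frequency of 214i cm-1. The path runs in one stage.

Before we write any energy on the board, we fix the terms. The setting, unless another is named: electronic energy, ωB97M-V/def2-TZVP//B3LYP-D3(BJ)/def2-SVP, the gas phase, with a barrier measured from the reactant at its lowest located minimum.

How high is the climb? The barrier in electronic energy above the reactant at its lowest located minimum in the gas phase, always with the saddle point and the minima on both sides as optimised at B3LYP-D3(BJ)/def2-SVP, comes to 12.0 kcal/mol at B3LYP-D3(BJ)/def2-SVP, 12.5 kcal/mol at B3LYP/6-31G(d), 16.8 kcal/mol at M06-2X/6-31G(d), 14.6 kcal/mol at PBE0-D3(BJ)/def2-SVP and 19.1 kcal/mol at ωB97M-V/def2-TZVP. The blind forecast of 15.0 kcal/mol for the barrier in electronic energy above the reactant at its lowest located minimum at ωB97M-V/def2-TZVP//B3LYP-D3(BJ)/def2-SVP in the gas phase turned out 4.1 kcal/mol too low.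

What lies at the far side of the saddle point? The calculation arrives at a reaction energy of -30.7 kcal/mol in electronic energy between the reactant and the product, each at its lowest located minimum at ωB97M-V/def2-TZVP//B3LYP-D3(BJ)/def2-SVP in the gas phase.

We can also surround the molecule with a medium and look at the climb again. Going from the gas phase to the SMD (solvation model based on density) continuum model of acetonitrile at B3LYP-D3(BJ)/def2-SVP, in electronic energy, lowers the barrier, counted from the reactant at its lowest located minimum, by 2.2 kcal/mol. Going from the gas phase to the SMD (solvation model based on density) continuum model of toluene at B3LYP-D3(BJ)/def2-SVP, in electronic energy, lowers the barrier, counted from the reactant at its lowest located minimum, by 1.5 kcal/mol.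

Back to the geometry, and we take the breaking bond to begin with. The path opens with C7-S1 at 1.92 Å at the reactant end of the path. The optimised saddle point has C7-S1 at 2.32 Å at the transition state. The forecast of 2.35 Å for C7-S1 turned out 0.03 Å too long, which counts as a hit.

On the forming side we start from the finished bond, with C9-C6 at 1.54 Å at the product end of the path. The saddle point then shows C9-C6 at 2.67 Å at the transition state. The forecast of 2.30 Å for C9-C6 turned out 0.37 Å too short. In the motion across the saddle point, of the stretching of the two forming and breaking bonds in the imaginary mode, C9-C6 makes up 52%.

Distances alone leave open how much bonding is there, and for that we need one more convention. The bond orders are of Wiberg's kind, in the IAO basis and the charges are IAO charges, at B3LYP-D3(BJ)/def2-SVP.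

At the saddle point we read a C9-C6 bond order of 0.20 at the transition state and a C7-S1 bond order of 0.42. Inside the allyl chain the calculation has a C2-C7 bond order of 1.32 and a C9-C2 bond order of 1.66.

What about the charges at the two atoms that carried the formal charges? The reactant end has a charge of 0.72 e on S1 at the reactant end of the path and a charge of -0.58 e on C6. The saddle point has a charge of 0.51 e on S1 at the transition state and a charge of -0.46 e on C6.

How far along is the step, then, when it crosses the top? C9-C6 has made 17% of its change in bond order, and C7-S1 has made 45% of its change in bond order. The two forming and breaking bonds have made 31% of their change in bond order on average. C7-S1 is further along than C9-C6 at the transition state, and the pair comes with a synchronicity of 0.56 at the transition state.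

That leaves the look of the structure as a whole. The blind forecast that the transition state would be early holds: the saddle point is early.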